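We have two bonds to make in `C[C:5](=[CH2:3])[C:9](F)=[CH2:1].COC(=O)C[CH:8]=[O:6]>>COC(=O)C[C@@H:8]1[CH2:1][C:9](F)=[C:5](C)[CH2:3][O:6]1`: C1-C8 and C3-O6. On the left of the board, C1 and C3 are the two methylene ends of the four-carbon chain C1, C9, C5, C3, with fluorine on C9 and a methyl group on C5. The other partner brings C8 and O6, the aldehyde carbon and its oxygen, with the ester arm on C8. Then the drawn double bonds have to shift: C1-C9 drops to a single bond, C5-C3 drops to a single bond, C8-O6 drops to a single bond, and C9-C5 rises to a double bond. The product carries a ring of six atoms: O6, C8, C1, C9, C5, C3.

The step drawn here, read from left to right, is a hetero-Diels-Alder reaction of a diene with a heterodienophile.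

The calculation locates an exo transition state, in which the reacting atoms form a ring of six atoms. How high is the barrier of this step? And when we say the barrier, which energy do we mean, and counted from where? We begin by fixing our terms. The level is ωB97M-V/def2-TZVP//B3LYP-D3(BJ)/def2-SVP in the gas phase, the energies are given in electronic energy and a barrier is counted from the separated molecules, unless something else is named. The calculation gives this saddle point a barrier that comes to 25.0 kcal/mol in electronic energy above the separated molecules at ωB97M-V/def2-TZVP//B3LYP-D3(BJ)/def2-SVP in the gas phase.

Let us walk along the kinds of energy, one at a time. With the zero-point term we write down a barrier that comes to 26.7 kcal/mol in electronic energy with zero-point energy above the separated molecules at ωB97M-V/def2-TZVP//B3LYP-D3(BJ)/def2-SVP in the gas phase. Enthalpy gives us a barrier that comes to 26.0 kcal/mol in enthalpy above the separated molecules at ωB97M-V/def2-TZVP//B3LYP-D3(BJ)/def2-SVP in the gas phase. For free energy we put on the board a barrier that comes to 39.7 kcal/mol in free energy (harmonic, 1 atm) above the separated molecules at ωB97M-V/def2-TZVP//B3LYP-D3(BJ)/def2-SVP in the gas phase. With the other treatment of the low modes we have a barrier that comes to 40.5 kcal/mol in free energy (low modes after Grimme, 1 atm) above the separated molecules at ωB97M-V/def2-TZVP//B3LYP-D3(BJ)/def2-SVP in the gas phase. For dissolved molecules, the standard state of a free energy is the concentration to which each species is referred, a molar reference in place of a pressure. On that reference the board carries a barrier that comes to 37.8 kcal/mol in free energy (harmonic, 1 M) above the separated molecules at ωB97M-V/def2-TZVP//B3LYP-D3(BJ)/def2-SVP in the gas phase, and with the low-mode treatment a barrier that comes to 38.6 kcal/mol in free energy (low modes after Grimme, 1 M) above the separated molecules at ωB97M-V/def2-TZVP//B3LYP-D3(BJ)/def2-SVP in the gas phase.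

Now the starting point of the count. The same saddle point then shows a barrier that comes to 27.0 kcal/mol in electronic energy above the complex of the two partners at ωB97M-V/def2-TZVP//B3LYP-D3(BJ)/def2-SVP in the gas phase. Its free-energy counterpart is a barrier that comes to 30.7 kcal/mol in free energy (harmonic, 1 M) above the complex of the two partners at ωB97M-V/def2-TZVP//B3LYP-D3(BJ)/def2-SVP in the gas phase. How far apart do the two zeros lie? Counted from the complex of the two partners the barrier in electronic energy at B3LYP-D3(BJ)/def2-SVP in the gas phase is 4.4 kcal/mol higher than counted from the separated molecules. The depth of the complex is no sharp number here: in a double-zeta basis close partners borrow each other's basis functions, and that lowers both the complex and the transition state by a few kcal/mol against the separated molecules.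

Where does the step lead? The step ends with a reaction energy that comes to -27.2 kcal/mol in electronic energy between the minima at the two ends of the path at ωB97M-V/def2-TZVP//B3LYP-D3(BJ)/def2-SVP in the gas phase. We also have a reaction energy that comes to -24.9 kcal/mol in electronic energy between the minima at the two ends of the path at B3LYP-D3(BJ)/def2-SVP in the gas phase.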